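Start with the groups that sit on and next to the reacting atoms in this reaction: `CC(=O)N(C)[C:5]#[C:2][CH2:8][O:3][CH:7]=[CH2:1]>>CC(=O)N(C)[C:5]([CH2:1][CH:7]=[O:3])=[C:2]=[CH2:8]`. As drawn, from left to right, this step is a propargyl Claisen-type [3,3]-sigmatropic rearrangement to an allene.

Which atoms do you watch? In the reactant, C5 is one end of a carbon-carbon triple bond, and it carries a nitrogen. That nitrogen bears a methyl group and an acetyl group. C2 is the other end of the triple bond, and its neighbour is the methylene carbon C8. C8 is bonded to the oxygen O3. The second substituent on O3 is a vinyl group: C7, which carries one hydrogen, is double-bonded to the terminal methylene carbon C1. Read along the chain and you pass C1, C7, O3, C8, C2 and C5, with a double bond at one end and a triple bond at the other.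

What has to change? Put the two drawings side by side. C1-C5 forms, joining the two ends of that chain. O3-C8 breaks. Four bonds change order: C7-O3 rises to a double bond, C8-C2 rises to a double bond, C1-C7 drops to a single bond, and C2-C5 drops to a double bond. No bond at the nitrogen changes as drawn. At the saddle point, the reacting atoms form a ring of six atoms.

And what is new in the product, `[CH2:8]=[C:2]=[C:5]([CH2:1][CH:7]=[O:3])N(C)C(C)=O`? C5 now bears the methylene carbon C1, which is bonded to C7, now an aldehyde carbon with O3 as its carbonyl oxygen. C2 stands between two double bonds, one to C5 and one to C8, and C8 is the methylene end of the allene.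

Counted from the reactant at its lowest located minimum: electronic energies, gas phase, geometries from B3LYP-D3(BJ)/def2-SVP throughout. The barrier of this step: 26.5 kcal/mol at B3LYP-D3(BJ)/def2-SVP; 31.3 kcal/mol at ωB97M-V/def2-TZVP; the move, +4.8 kcal/mol. The class's own record, 112 steps computed alike: a median move of +4.7 kcal/mol, eight of ten from +4.0 kcal/mol to +6.5 kcal/mol: this step lies inside that span. The barrier at B3LYP-D3(BJ)/def2-SVP with the class's median added came within 1.8 kcal/mol of the barrier at ωB97M-V/def2-TZVP in eight of ten or more of these steps: allow for as much on a next step of the class. For this step too the sum came within the allowance: 31.2 kcal/mol, 0.1 kcal/mol from its barrier at ωB97M-V/def2-TZVP.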